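Which bonds are made and broken in the step `C[N+:6](=[CH2:5])[N-:4]C(=O)c1ccccc1.FC(F)(F)[C:7]#[CH:1]>>C[N:6]1[CH2:5][CH:1]=[C:7](C(F)(F)F)[N:4]1C(=O)c1ccccc1`, and what stands at each reacting atom?

The step drawn here, read from left to right, is a 1,3-dipolar cycloaddition of an azomethine imine to an alkyne.

The bonds to be made are C5-C1 and N4-C7, and no bond is drawn as breaking. C5-N6 drops to a single bond. C1-C7 is a triple bond in the alkyne and a double bond in the product.

The azomethine imine `[CH2:5]=[N+:6](C)[N-:4]C(=O)c1ccccc1` offers a chain of three atoms: C5, N6 and N4. C5 is a methylene end, with two hydrogens and a double bond to N6. N6 carries the formal positive charge and a methyl group. N4 carries the formal negative charge and a benzoyl group, whose carbonyl carbon is bonded directly to it. The alkyne `[CH:1]#[C:7]C(F)(F)F` has two unlike ends: C1 carries a hydrogen and C7 carries the trifluoromethyl group. The drawing pairs the methylene end with the hydrogen-bearing alkyne carbon, and the benzoyl-bearing nitrogen with the carbon that bears the trifluoromethyl group. The product `C[N:6]1[CH2:5][CH:1]=[C:7](C(F)(F)F)[N:4]1C(=O)c1ccccc1` is a five-membered ring of N6, C5, C1, C7 and N4, and neither of its nitrogens carries a formal charge.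

The level is B3LYP-D3(BJ)/def2-SVP throughout, and the kind of energy is electronic; a barrier is counted from the separated molecules; a solvent model enters by single points alone, on the geometries optimised in the gas phase.

From a conductor-like polarizable continuum model of acetonitrile to the SMD (solvation model based on density) continuum model of acetonitrile this step's barrier goes from 5.0 kcal/mol to 4.0 kcal/mol, and the shift is -1.0 kcal/mol.

Across the 207 steps counted in this class, eight of ten shifts lie from -1.3 kcal/mol to -0.3 kcal/mol, around a median of -0.7 kcal/mol; this step belongs to those counted and lies within that span.

If a further step of this class is in question, the estimate of the barrier in the SMD model of acetonitrile is the value in the conductor-like model of acetonitrile less 0.7 kcal/mol, in most cases within 0.6 kcal/mol, the span's greatest distance from the median; what the margin covers is the shift's spread among the counted steps, not a model's error; more than half of the median shift is margin here (0.6 kcal/mol of 0.7 kcal/mol): the direction carries to a further step, the size much less so.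

On the present step 5.0 kcal/mol less 0.7 kcal/mol comes out at 4.3 kcal/mol; computed in the SMD model of acetonitrile, the barrier is 4.0 kcal/mol, so that 0.3 kcal/mol lies between the two, inside the margin; the barrier in the conductor-like model of acetonitrile, left as it is, lies 1.0 kcal/mol from the value computed in the SMD model of acetonitrile.

How often such an estimate holds was counted on some computed cases of the class; for further cases it may hold less often.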